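Take the step `Clc1ccc(/[CH:3]=[CH:8]/[CH2:1][N:7]=[N+:4]=[N-:2])cc1>>Clc1ccc([C@@H:3]([N:2]=[N+:4]=[N-:7])[CH:8]=[CH2:1])cc1`: N2-C3 has to form and N7-C1 has to break. What else has to change in the drawing? The azide group keeps its three nitrogens in a row with N4 in the middle, and N2, the end atom that carries no bond to carbon in the reactant, makes the new bond to C3. The chain of three carbons has to shift its double bond too: C1-C8 rises to a double bond and C8-C3 drops to a single bond. C3, which carries the chlorophenyl ring, ends up bonded to that ring, to N2, to C8 and to a hydrogen. The step drawn here, read from left to right, is a [3,3]-sigmatropic shift of an allylic azide (Winstein rearrangement).

What does the drawing leave open? How high is the saddle point between the two sides? Does that height depend on the level at which the energy is taken? Where does the product lie against the reactant? The saddle point and the minima on both sides were optimised at B3LYP-D3(BJ)/def2-SVP, and every other level here is a single point on those geometries. What follows is electronic energy at B3LYP-D3(BJ)/def2-SVP in the gas phase wherever nothing else is named, with each barrier counted from the reactant at its lowest located minimum.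

A barrier is always a barrier at some level. Each level has to be asked in turn. Beginning with the level that found the geometries, the calculation has a 25.3 kcal/mol barrier in electronic energy above the reactant at its lowest located minimum at B3LYP-D3(BJ)/def2-SVP in the gas phase. One level alone is one number, and a sceptic asks for the next. A single point on the same structures brings a 25.3 kcal/mol barrier in electronic energy above the reactant at its lowest located minimum at B3LYP/6-31G(d)//B3LYP-D3(BJ)/def2-SVP in the gas phase. A further single point brings a 28.6 kcal/mol barrier in electronic energy above the reactant at its lowest located minimum at M06-2X/6-311+G(d,p)//B3LYP-D3(BJ)/def2-SVP in the gas phase.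

The two ends of the step still have to be set against each other. For these the computed structures carry a reaction energy in electronic energy between the separate, relaxed molecules of the two sides at B3LYP-D3(BJ)/def2-SVP in the gas phase that comes to 4.5 kcal/mol. The next level in the same order brings a reaction energy in electronic energy between the separate, relaxed molecules of the two sides at B3LYP/6-31G(d)//B3LYP-D3(BJ)/def2-SVP in the gas phase that comes to 6.3 kcal/mol. The third brings a reaction energy in electronic energy between the separate, relaxed molecules of the two sides at M06-2X/6-311+G(d,p)//B3LYP-D3(BJ)/def2-SVP in the gas phase that comes to 2.6 kcal/mol.

What remains to be asked is how far each single-point barrier stands from the barrier at the level of the geometries, taken in the same order. For the first of the two, set against B3LYP-D3(BJ)/def2-SVP, B3LYP/6-31G(d)//B3LYP-D3(BJ)/def2-SVP moves the barrier, counted from the reactant at its lowest located minimum, by 0.0 kcal/mol, which counts as about the same, both in electronic energy in the gas phase. For the second, set against B3LYP-D3(BJ)/def2-SVP, M06-2X/6-311+G(d,p)//B3LYP-D3(BJ)/def2-SVP raises the barrier, counted from the reactant at its lowest located minimum, by 3.3 kcal/mol, both in electronic energy in the gas phase.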